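`C[S@@:2](=[N:1]S(=O)(=O)C(F)F)[C:6](C)(C)[CH3:8]`

A tert-butyl group sits on sulfur S2 through its quaternary carbon C6, a methyl group sits on the same sulfur, and a difluoromethanesulfonyl group sits on N1, the nitrogen drawn double-bonded to S2. The step as drawn is `C[S@@:2](=[N:1]S(=O)(=O)C(F)F)[C:6](C)(C)[CH3:8]>>C[S:2][NH:1]S(=O)(=O)C(F)F.C[C:6](C)=[CH2:8]`. The step drawn here, read from left to right, is a syn elimination of a sulfilimine over five centres, the nitrogen taking the beta hydrogen, giving an alkene and a sulfenamide. The reactant `C[S@@:2](=[N:1]S(=O)(=O)C(F)F)[C:6](C)(C)[CH3:8]` is one neutral molecule with a defined configuration drawn at S2. C6 carries three methyl groups, alike as drawn, and the labels pick out one of them, C8, with H8 as one of its hydrogens. C6 itself bears no hydrogen. The product side holds two separate neutral molecules. One is the sulfenamide `C[S:2][NH:1]S(=O)(=O)C(F)F`, which contains S2, N1 and H8 and has no stereocentre as drawn. The other is the alkene `[CH2:8]=[C:6](C)C`, which contains C6 and C8. H8-N1 is the new bond on the product side, an N-H bond on the sulfonyl-bearing nitrogen. H8-C8 and C6-S2 are gone, which detaches the whole carbon skeleton of the tert-butyl group from sulfur. C8-C6 rises to a double bond, the one carbon-carbon double bond of the alkene. The bond between sulfur and nitrogen, drawn double in the reactant, is drawn single in the sulfenamide. A reaction energy here is the product side's energy less the reactant side's, taken between the separate, relaxed molecules of the two sides; the level is B3LYP-D3(BJ)/def2-SVP in the gas phase, for geometries and harmonic frequencies too; throughout this class one molecule becomes two. A correction of -2.5 kcal/mol leads from this step's reaction energy of 2.8 kcal/mol in electronic energy to 0.3 kcal/mol with zero-point energy. The correction is a change in zero-point energy, the energy that every vibration keeps even at absolute zero: where one molecule splits, some of its vibrations turn into translation and rotation of the two parts, which takes from the product side's zero-point energy. Over 8,144 computed steps of every class in which one molecule becomes two (up to 24 non-hydrogen atoms), the middle one of the corrections is -3.8 kcal/mol; four in five stay between -5.0 kcal/mol and -2.4 kcal/mol; where no class is known, take 3.8 kcal/mol off the electronic reaction energy and keep a margin of 1.4 kcal/mol. For the 39 steps counted in this class alone the correction has a median of -2.9 kcal/mol and spans -3.1 kcal/mol to -2.3 kcal/mol in four cases of five; this step's own correction lies inside that range. The reaction energy with zero-point energy of a further step of this class is estimated by its electronic reaction energy less 2.9 kcal/mol, the margin being 0.6 kcal/mol, that range's farthest reach from its median; what the margin covers is the correction's spread, not the error of a reaction energy. Here the rule by the count of molecules yields -1.0 kcal/mol and the calculation 0.3 kcal/mol: a gap of 1.3 kcal/mol, inside that rule's margin of 1.4 kcal/mol. By the class's rule the estimate is 2.8 kcal/mol less 2.9 kcal/mol, or -0.1 kcal/mol: a gap of 0.4 kcal/mol to the computed 0.3 kcal/mol, inside that rule's margin of 0.6 kcal/mol; the nearer estimate is the class's.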